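Take the drawing and nothing else: `c1[c:6]([O-:1])nnc(c1/C=C/C(=O)OC)-c1ccccc1.c1cc(F)ccc1[CH2:8][Br:9]>>n1nc(-c2ccccc2)c(c[c:6]1[O:1][CH2:8]c1ccc(F)cc1)/C=C/C(=O)OC.[Br-:9]`.

The forecaster thought first of the anionic oxygen O1 attacking the back of C8 as bromide leaves. What would decide the barrier for such an attack? The forecaster reasoned that the charge on O1 would spread into the diazine ring and, mistakenly, into the conjugated ester group, whose chain sits meta to O1 and cannot take up that charge by resonance. That spreading, in the forecaster's view, should make the oxygen a much weaker nucleophile than a simple alkoxide, and it should raise the barrier. The benzylic carbon was thought to work the other way, because the neighbouring ring should stabilise the transition state. Bromide was expected to be a very good leaving group. The forecaster judged that these effects would balance at one figure for the barrier. The forecaster pictured a benzylic transition state with O1 and Br9 both at fairly long distances from C8.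

What can be read from the drawing with certainty? The step is a halide displacement at carbon by an aryloxide. C8 is the methylene carbon of the fluorobenzyl bromide, and O1 is bonded to C6 of the substrate. As drawn, O1-C8 forms and C8-Br9 breaks. Three questions remain: how high the barrier is, how the atoms around C8 are arranged, and how long the two changing bonds are.

How high, then? A neural network potential named OrbMol v2 provided the coordinates and energies. Gas-phase free energy (Grimme's treatment of low modes, at 298 K and 1 atm) is meant, counted from the complex of both partners, if nothing else is said. The computation finds a 14.7 kcal/mol barrier. The blind forecast of 13.0 kcal/mol for the barrier lay 1.7 kcal/mol too low. The barrier comes from a single starting conformer.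

The terms for the bonds need fixing next. Bond orders (Wiberg) and charges come from GFN2-xTB. Has charge moved between the partners? The substrate has given up charge at the saddle point, and the fluorobenzyl bromide has taken up charge at the saddle point.

What angle do the three reacting atoms make? The optimised structure shows an angle O1-C8-Br9 of 166° at the saddle point. And what of the bond between O1 and its ring carbon? The calculation reports C6-O1 with a bond order of 1.39 in the transition state.

Now the bond that forms. Its strength at the saddle point is given by O1-C8 with a bond order of 0.28. How close are O1 and C8? Against an O1-C8 distance of 1.46 Å at the product end, the computed geometry has O1-C8 at 2.07 Å at the transition state. The forecast of 2.02 Å for O1-C8 lay 0.05 Å too short.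

Then the bond that breaks, where the saddle point has C8-Br9 with a bond order of 0.50. How far apart are C8 and Br9? Against a C8-Br9 distance of 1.98 Å at the path's start, the computed geometry has C8-Br9 at 2.47 Å in the transition state. The guess of 2.35 Å for C8-Br9 ended up 0.12 Å too short. The potential imitates ωB97M-V with def2-TZVPD.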